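`CC(C)[C:9]#[N+:8][O-:2].C[C:1](C=O)=[CH2:5]`

Five atoms make up the ring in which everything happens: C9, N8 and O2 from one partner, C1 and C5 from the other. Before trusting any account of this reaction, it pays to check what the drawn structures alone say.

The three-atom partner is `CC(C)[C:9]#[N+:8][O-:2]`. Its C9 carries an isopropyl group and is drawn with a triple bond to N8; N8 bears a formal positive charge, and O2, at the end of the chain, a formal negative one. The two-atom partner is `C[C:1](C=O)=[CH2:5]`. Its C1 carries a methyl group and an aldehyde group, while C5 is a plain methylene end. The product is `CC(C)[C:9]1=[N:8][O:2][CH2:5][C@@:1]1(C)C=O`, a ring of five members with C1 as a stereocentre that bears four different neighbours.

Reading reactants against product, two bonds form: C9-C1 forms, and O2-C5 forms. Inside the partners, C9-N8 drops to a double bond and C1-C5 drops to a single bond. So the bookkeeping is settled by the drawing. What the drawing leaves open is the following. Where do the atoms stand at the start of the stretch in which the bonds change, and what does that position cost? How high is the top of the path, and where along the stretch does it lie? Do the two new bonds change together or one after the other? And what do the two contacts look like at the product end?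

None of these can be answered until the conventions are fixed. For the energies, energies are given in electronic energy at B3LYP-D3(BJ)/def2-SVP in the gas phase, unless something else is named, and a barrier is counted from the complex of the two partners. For the bonding measure, the bond orders are of Wiberg's kind, in the IAO basis.

Start at the reactant end, and look at the two contacts that are to close the ring, carbon to carbon and oxygen to carbon. In the calculation, at 3% of the stretch of the path in which the bonds change the electronic energy at B3LYP-D3(BJ)/def2-SVP in the gas phase is 7.0 kcal/mol above the complex of the two partners, with C9-C1 at 2.64 Å (bond order 0.04), O2-C5 at 2.48 Å (0.08).

The next thing a sceptic wants is the height of the top. The path's summit corresponds to a barrier of 14.6 kcal/mol in electronic energy above the complex of the two partners at B3LYP-D3(BJ)/def2-SVP in the gas phase. One method alone is thin ground, and a second opinion on the same geometry is available: a barrier of 16.7 kcal/mol in electronic energy above the complex of the two partners at ωB97M-V/def2-TZVP//B3LYP-D3(BJ)/def2-SVP in the gas phase.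

Height is one matter, position another. How far along is the summit? On the computed path, the transition state comes at 41% of the stretch of the path in which the bonds change. The two contacts and the energy at that place are worth having in full: at 41% of the stretch of the path in which the bonds change the electronic energy at B3LYP-D3(BJ)/def2-SVP in the gas phase is 14.6 kcal/mol above the complex of the two partners, with C9-C1 at 2.24 Å (bond order 0.27), O2-C5 at 2.11 Å (0.33).

Now the question of sequence, which no drawing can decide. Do the two new bonds change together or one after the other? According to the computed bond orders, along the path O2-C5 and C9-C1 change together.

What remains is the product end. Look once again at the same two contacts, now as bonds of the five-membered ring, and at the energy relative to the starting complex: at 98% of the stretch of the path in which the bonds change the electronic energy at B3LYP-D3(BJ)/def2-SVP in the gas phase is 20.5 kcal/mol below the complex of the two partners, with C9-C1 at 1.65 Å (bond order 0.87), O2-C5 at 1.52 Å (0.89).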